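The drawing has two molecules on each side: `Fc1cc(F)cc(-c2cc[n:6]cc2)c1.[CH2:4]1[O:9][O:2]1>>Fc1cc(F)cc(-c2cc[n+:6]([O-:9])cc2)c1.[CH2:4]=[O:2]`. The step drawn here, read from left to right, is an oxidation of a pyridine at nitrogen to its N-oxide by a dioxirane. The reacting nitrogen of the pyridine, N6, is a neutral ring atom bonded to two ring carbons and to nothing else. Each of those two neighbours carries one hydrogen, and the next two carbons round the ring carry one hydrogen each as well. The one substituent of the pyridine stands on the ring carbon para to N6: a phenyl ring, attached through a single bond between the two rings, with two fluorine atoms on it, each meta to the carbon of that link. The dioxirane is a three-membered ring of one methylene carbon and two oxygen atoms bonded to each other. Its atoms are labelled C4, O9 and O2: C4 carries two hydrogens, and each oxygen has two ring bonds, one to C4 and one to the other oxygen. Between these two molecules, the N6-O9 bond forms, while the O9-O2 bond and the O9-C4 bond break, all in the same step, and the O2-C4 bond rises to a double bond. In the product N6 bears O9 and a formal positive charge, and O9 bears a formal negative charge; C4 and O2 make up formaldehyde. Harmonic frequencies, geometries and energies all come from B3LYP-D3(BJ)/def2-SVP; ideal gases, 1 atm each, 298.15 K; both barriers are heights above the separated molecules; throughout this class two molecules meet at the saddle point. A Gibbs free energy of activation adds to the electronic barrier the changes in zero-point energy, thermal enthalpy and, times minus the temperature, entropy. The correction of +9.7 kcal/mol carries this step's electronic barrier, 10.7 kcal/mol, to the barrier in free energy, 20.4 kcal/mol. By itself the entropy term is +9.8 kcal/mol: two molecules that moved freely are one unit at the saddle point, and that motion is now vibration. The median of the corrections over 33 counted steps of this class is +11.9 kcal/mol; between +9.9 kcal/mol and +12.5 kcal/mol lie four of five; the step told here lies under that range. For a further step of the class: its electronic barrier plus 11.9 kcal/mol, margin 2.0 kcal/mol: enough in at least four of five counted steps. Here: 22.6 kcal/mol by the sum, 20.4 kcal/mol by the calculation: 2.2 kcal/mol apart, outside the margin.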